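The bonds to be made and broken, named by their atom labels, can be read from the reaction as drawn: `[CH:9]#[N+:8][S-:6].c1coc([C:4]2=[CH:1]CCCC2)n1>>c1coc([C@@:4]23CCCC[C@@H:1]2[S:6][N:8]=[CH:9]3)n1`. As drawn, from left to right, this step is a 1,3-dipolar cycloaddition of a nitrile sulfide to an alkene. C9-C4 and S6-C1 are the two bonds to be made, and no bond is drawn as breaking outright. C9-N8 and C4-C1 stay in place with their drawn order reduced: C9-N8 is triple on the left and double on the right, and C4-C1 drops to a single bond.

The nitrile sulfide is a chain of three heavy atoms. Its carbon, C9, is terminal and carries one hydrogen. N8 stands in the middle with a formal positive charge, and S6 stands at the other end with a formal negative charge and no further substituent. The alkene is a cyclohexene whose ring double bond is C4-C1. C4 bears the oxazole ring, joined through the carbon that lies between the ring oxygen and the ring nitrogen, and its remaining single bond goes to a methylene of the six-membered ring. C1 carries one hydrogen and a methylene of that same ring. C9 meets C4, the carbon with the oxazole, and S6 meets C1, the carbon with the hydrogen.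

What is new in the product is a five-membered ring of C1, S6, N8, C9 and C4, fused to the carbocycle along C4-C1. C4 is now a quaternary carbon bearing the oxazole ring, and C1 bears sulfur and keeps its hydrogen. Both formal charges are gone, and the product is drawn with defined configuration at C4 and C1.

Geometries from B3LYP-D3(BJ)/def2-SVP; on them electronic energies in the gas phase, barriers from the separated molecules. Between M06-2X/def2-TZVP and ωB97M-V/def2-TZVP this step's barrier moves by -1.9 kcal/mol: from 13.0 kcal/mol to 11.1 kcal/mol. For that change the class's median is -1.4 kcal/mol over 453 steps computed alike; eight of ten lie between -2.0 kcal/mol and -0.9 kcal/mol; this step lies inside that span. In eight of ten or more of these steps the class's median, added to the barrier at M06-2X/def2-TZVP, gave the barrier at ωB97M-V/def2-TZVP to within 0.6 kcal/mol: on a next step of the class computed alike allow for that much. Tried on this step: 11.6 kcal/mol expected, 11.1 kcal/mol found at ωB97M-V/def2-TZVP: off by 0.5 kcal/mol, inside the allowance.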